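Student: If a paper quotes one barrier for this hydrogen shift, how much does that number depend on the level it was obtained at?

Tutor: Let us begin with what the drawing shows. The reactant `Oc1c[n:4][nH:6][cH:9]1` is a five-membered ring with two neighbouring nitrogen atoms, N4 and N6. N6 already carries a hydrogen of its own, and its other ring neighbour is the carbon C9, which carries H9. On the far side of C9 sits the ring carbon that bears the hydroxyl group, so the reacting carbon stands between a nitrogen and a hydroxyl-bearing carbon.

In the product `OC1=[C-:9][NH2+:6][N:4]=C1` the hydrogen H9 has moved one atom along. The bond C9-H9 breaks and the bond N6-H9 forms. As drawn, N6 now holds two hydrogens and a formal positive charge, while C9 holds none and a formal negative charge. Nothing else in the skeleton is rearranged. The whole step reads `Oc1c[n:4][nH:6][cH:9]1>>OC1=[C-:9][NH2+:6][N:4]=C1`. At the saddle point the reacting atoms C9, H9 and N6 form a ring of three atoms.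

The saddle point and the minima on both sides were optimised at B3LYP-D3(BJ)/def2-SVP, and every other level is a single point on those structures. Two questions are then open. How high is the climb from the reactant minimum? And how does the number move when the level changes?

A convention comes before any energy: barriers are counted from the minimum at the reactant end of the path; unless something else is named they are given in electronic energy, in the gas phase, at B3LYP-D3(BJ)/def2-SVP. For the geometry's own level the calculation gives a barrier in electronic energy above the minimum at the reactant end of the path at B3LYP-D3(BJ)/def2-SVP in the gas phase that comes to 85.3 kcal/mol. The product end of the path is reached with a 69.8 kcal/mol reaction energy in electronic energy between the minima at the two ends of the path at B3LYP-D3(BJ)/def2-SVP in the gas phase.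

Now take the other levels by name, starting with the one spelled closest to the geometry's own. There the calculation gives a barrier in electronic energy above the minimum at the reactant end of the path at B3LYP/def2-SVP//B3LYP-D3(BJ)/def2-SVP in the gas phase that comes to 85.6 kcal/mol. As for the shift, set against B3LYP-D3(BJ)/def2-SVP, B3LYP/def2-SVP//B3LYP-D3(BJ)/def2-SVP moves the barrier, counted from the minimum at the reactant end of the path, by 0.3 kcal/mol, which counts as about the same, both in electronic energy in the gas phase. The reaction comes out with a 70.2 kcal/mol reaction energy in electronic energy between the minima at the two ends of the path at B3LYP/def2-SVP//B3LYP-D3(BJ)/def2-SVP in the gas phase.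

The next level changes both parts of the name. Here the calculation gives a barrier in electronic energy above the minimum at the reactant end of the path at M06-2X/def2-TZVP//B3LYP-D3(BJ)/def2-SVP in the gas phase that comes to 82.8 kcal/mol. In the comparison, set against B3LYP-D3(BJ)/def2-SVP, M06-2X/def2-TZVP//B3LYP-D3(BJ)/def2-SVP lowers the barrier, counted from the minimum at the reactant end of the path, by 2.6 kcal/mol, both in electronic energy in the gas phase. The accompanying result for the two ends is a 66.2 kcal/mol reaction energy in electronic energy between the minima at the two ends of the path at M06-2X/def2-TZVP//B3LYP-D3(BJ)/def2-SVP in the gas phase.

The remaining level shares that basis set. For it the calculation gives a barrier in electronic energy above the minimum at the reactant end of the path at ωB97M-V/def2-TZVP//B3LYP-D3(BJ)/def2-SVP in the gas phase that comes to 81.6 kcal/mol, and alongside it a 64.5 kcal/mol reaction energy in electronic energy between the minima at the two ends of the path at ωB97M-V/def2-TZVP//B3LYP-D3(BJ)/def2-SVP in the gas phase. For the shift of this level, set against B3LYP-D3(BJ)/def2-SVP, ωB97M-V/def2-TZVP//B3LYP-D3(BJ)/def2-SVP lowers the barrier, counted from the minimum at the reactant end of the path, by 3.7 kcal/mol, both in electronic energy in the gas phase.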